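Note to self, start from the drawing: `CC(=O)OC[C:9](=[C:10]=[O:2])[C:5](C)=[O:4].C[C:1]#[CH:8]>>CC(=O)OC[c:9]1[c:10](=[O:2])[cH:8][c:1](C)[o:4][c:5]1C`. C9 carries an acetoxymethyl group and stands between the ketene carbon C10 and the acetyl carbon C5. C5 bears a methyl group and the carbonyl oxygen O4, and C10 is double-bonded to O2. In the alkyne, C1 bears a methyl group and C8 bears a hydrogen. On the right O4 is bonded to C1 and C10 to C8, so a six-membered ring closes through O4, C5, C9, C10, C8 and C1. Two bonds form, O4-C1 and C10-C8.

As drawn, from left to right, this step is a [4+2] cycloaddition of an alpha-oxoketene with an alkyne to a 4H-pyran-4-one.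

What height comes from the structures alone? The forecaster reasoned that the ketene would be a reactive partner with low-lying empty orbitals. It reasoned that the alkyne would be slower than an alkene, with a stiffer geometry and poorer overlap in the forming ring. On the energy of the whole step, the forecaster reasoned that two pi bonds would be traded for two sigma bonds. It expected the cumulated ketene to be used up and the new ring to gain stabilisation. The forecaster concluded that the step should be strongly downhill.

Now to the saddle point. Barriers are counted from the separated molecules; unless something else is named they are given in electronic energy, in the gas phase, at ωB97M-V/def2-TZVP//B3LYP-D3(BJ)/def2-SVP. The calculation finds a barrier of 25.3 kcal/mol in electronic energy above the separated molecules at ωB97M-V/def2-TZVP//B3LYP-D3(BJ)/def2-SVP in the gas phase. The blind forecast of 22.0 kcal/mol for the barrier in electronic energy above the separated molecules at ωB97M-V/def2-TZVP//B3LYP-D3(BJ)/def2-SVP in the gas phase lies 3.3 kcal/mol under the calculated value.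

That is the bare electronic number, so next come the other kinds of energy. Zero-point energy is the vibrational energy a molecule keeps even at the bottom of its potential well. Including it leaves a barrier of 25.8 kcal/mol in electronic energy with zero-point energy above the separated molecules at ωB97M-V/def2-TZVP//B3LYP-D3(BJ)/def2-SVP in the gas phase. Enthalpy comes with a barrier of 25.3 kcal/mol in enthalpy above the separated molecules at ωB97M-V/def2-TZVP//B3LYP-D3(BJ)/def2-SVP in the gas phase.

On to free energy, harmonic modes to begin with: here stands a barrier of 37.4 kcal/mol in free energy (harmonic, 1 atm) above the separated molecules at ωB97M-V/def2-TZVP//B3LYP-D3(BJ)/def2-SVP in the gas phase. Treating the low modes after Grimme brings a barrier of 37.8 kcal/mol in free energy (low modes after Grimme, 1 atm) above the separated molecules at ωB97M-V/def2-TZVP//B3LYP-D3(BJ)/def2-SVP in the gas phase. Switching the standard state, with harmonic modes again, brings a barrier of 35.6 kcal/mol in free energy (harmonic, 1 M) above the separated molecules at ωB97M-V/def2-TZVP//B3LYP-D3(BJ)/def2-SVP in the gas phase. Grimme's low modes on that same standard state give a barrier of 35.9 kcal/mol in free energy (low modes after Grimme, 1 M) above the separated molecules at ωB97M-V/def2-TZVP//B3LYP-D3(BJ)/def2-SVP in the gas phase.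

Now keep the geometries and swap the method. The barrier in electronic energy above the separated molecules in the gas phase, always with the saddle point and the minima on both sides as optimised at B3LYP-D3(BJ)/def2-SVP, comes to 18.6 kcal/mol at B3LYP-D3(BJ)/def2-SVP, 24.5 kcal/mol at M06-2X/6-311+G(d,p), 21.7 kcal/mol at M06-2X/6-31G(d), 25.7 kcal/mol at M06-2X/def2-TZVP and 25.3 kcal/mol at ωB97M-V/def2-TZVP.

Last, where the step leads. The path ends in a -54.6 kcal/mol reaction energy in electronic energy between the minima at the two ends of the path at ωB97M-V/def2-TZVP//B3LYP-D3(BJ)/def2-SVP in the gas phase. The blind forecast of -48.0 kcal/mol for the reaction energy in electronic energy between the separate, relaxed molecules of the two sides at ωB97M-V/def2-TZVP//B3LYP-D3(BJ)/def2-SVP in the gas phase lies 10.0 kcal/mol over the calculated value.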